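Two bonds have to be made in `N#CC[C:8]#[N+:1][S-:4].c1coc([CH:5]=[O:9])n1>>N#CC[C:8]1=[N:1][S:4][O:9][C@@H:5]1c1ncco1`: C8-C5 and S4-O9. No bond breaks outright. C5-O9 drops to a single bond, and C8-N1, drawn triple on the left, is drawn double on the right. Partner A is `N#CC[C:8]#[N+:1][S-:4]`, which bears N1, S4 and C8, and partner B is `[O:9]=[CH:5]c1ncco1`, which bears C5 and O9.

As drawn, from left to right, this step is a 1,3-dipolar cycloaddition of a nitrile sulfide to a carbonyl group. This way round is one of two ways in which these two partners could add; calculation alone does not settle which way such partners take in an experiment.

Next, the groups around the reacting atoms. C8 carries a methylene group that bears a cyano group, and N1 stands between C8 and S4. C5 is the aldehyde carbon, attached to the oxazole ring at the ring carbon between oxygen and nitrogen. The product holds a new five-membered ring.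

How close have the reacting atoms come at the saddle point? The optimised structure has 1.98 Å for C8-C5 and 2.41 Å for S4-O9 at the transition state. In the closed ring, the calculation has C8-C5 at 1.54 Å at the product end of the path and S4-O9 at 1.73 Å.

How far have the bonds changed there? The bond orders are of Wiberg's kind, in the IAO basis and the charges are IAO charges, at B3LYP-D3(BJ)/def2-SVP. C8-C5 stands at 45% of its change in bond order at the transition state, and S4-O9 stands at 35% of its change in bond order. What of the two bonds that lose order? The same structure has a bond order of 2.03 for C8-N1 and a bond order of 1.50 for C5-O9.

Where on the path does this point lie? The two forming bonds have made 40% of their change in bond order on average, and the transition state is central. Is there any intermediate stop along the way? The path has a single stage.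

Which partner gives electrons on the way to this point? Partner A has given up 0.23 e of charge at the transition state, and partner B has taken up 0.23 e of charge at the transition state. On sulfur, the calculation places S4 with a charge of -0.08 e at the reactant end of the path and S4 with a charge of 0.29 e at the transition state.

How high is the climb? Unless something else is named, barriers are counted from the complex of the two partners and given in free energy (low modes after Grimme, 1 atm), in the gas phase, at ωB97M-V/def2-TZVP//B3LYP-D3(BJ)/def2-SVP. For this step the calculation gives a barrier of 20.5 kcal/mol in free energy (low modes after Grimme, 1 atm) above the complex of the two partners at ωB97M-V/def2-TZVP//B3LYP-D3(BJ)/def2-SVP in the gas phase.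

What does it cost to bend each partner into shape? The electronic distortion energy of partner A at B3LYP-D3(BJ)/def2-SVP in the gas phase, 20.5 kcal/mol, is larger than that of partner B, 9.8 kcal/mol. Set against the attraction between the bent partners, the 20.5 kcal/mol of electronic energy to distort partner A, the 9.8 kcal/mol of electronic energy to distort partner B and the electronic interaction energy of -23.6 kcal/mol between them add up to the barrier of 6.7 kcal/mol in electronic energy above the separated molecules at B3LYP-D3(BJ)/def2-SVP in the gas phase.

Where does the step end? The path closes with a reaction energy of -19.4 kcal/mol in free energy (low modes after Grimme, 1 atm) between the minima at the two ends of the path at ωB97M-V/def2-TZVP//B3LYP-D3(BJ)/def2-SVP in the gas phase.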